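`[H]/[N:9]=[CH:7]/[N:1](C)[N:4](N(C)O)[NH2:2]`

Start with the ring, because every bond that changes lies on it. At the saddle point the reacting atoms N9, C7, N1, N4, N2 and H2 close a ring of six atoms. Here is the whole step with its labels: `[H]/[N:9]=[CH:7]/[N:1](C)[N:4](N(C)O)[NH2:2]>>C/[N:1]=[CH:7]/[NH2:9].[H]/[N:2]=[N:4]\N(C)O`.

Walk round it with me. In the reactant `[H]/[N:9]=[CH:7]/[N:1](C)[N:4](N(C)O)[NH2:2]`, H2 sits on N2, and N2 is bonded to N4, which carries the amino group, the hydroxy-methylamino group and N1. On the other side, N1 is bonded to C7, and C7 is double-bonded to N9. What has to happen? N2-H2 breaks and N9-H2 forms. N4-N1 breaks, and that cut gives two molecules. N4-N2 rises to a double bond, C7-N1 rises to a double bond, and N9-C7 drops to a single bond. You end with `C/N=C/N` and `[H]/N=N\N(C)O`.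

Now you need an energy, and an energy needs a convention. For what comes next, the level is B3LYP-D3(BJ)/def2-SVP in the gas phase and the energies are given in electronic energy, unless something else is named; a barrier is counted from the minimum at the reactant end of the path. The saddle point and the minima on both sides were optimised there, and the other levels are single points on those structures.

What is open? How high is the barrier, and how does the number differ when the level is changed?

Take the shifts before the barriers. In electronic energy in the gas phase, the change from B3LYP-D3(BJ)/def2-SVP to M06-2X/def2-TZVP//B3LYP-D3(BJ)/def2-SVP raises the barrier, counted from the minimum at the reactant end of the path, by 8.8 kcal/mol. And the next level? In electronic energy in the gas phase, the change from B3LYP-D3(BJ)/def2-SVP to ωB97M-V/def2-TZVP//B3LYP-D3(BJ)/def2-SVP raises the barrier, counted from the minimum at the reactant end of the path, by 8.3 kcal/mol.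

With the shifts in hand, you can read the barriers themselves in the same order of levels: on the geometries optimised at B3LYP-D3(BJ)/def2-SVP, the saddle point's and those of the minima on both sides, the barrier in electronic energy above the minimum at the reactant end of the path in the gas phase comes to 15.6 kcal/mol at B3LYP-D3(BJ)/def2-SVP, 24.3 kcal/mol at M06-2X/def2-TZVP and 23.9 kcal/mol at ωB97M-V/def2-TZVP.

And what of the energy of the step as a whole? At the geometry's own level the calculation finds a reaction energy in electronic energy between the minima at the two ends of the path at B3LYP-D3(BJ)/def2-SVP in the gas phase that comes to -18.7 kcal/mol. Next you have a reaction energy in electronic energy between the minima at the two ends of the path at M06-2X/def2-TZVP//B3LYP-D3(BJ)/def2-SVP in the gas phase that comes to -16.8 kcal/mol. The third entry is a reaction energy in electronic energy between the minima at the two ends of the path at ωB97M-V/def2-TZVP//B3LYP-D3(BJ)/def2-SVP in the gas phase that comes to -17.6 kcal/mol.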